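The forecaster had only the drawing to go on: the two structures, the bonds that change and the question of how the step runs. It had no energy, no length and no charge from any calculation. The step as drawn, with the reacting atoms labelled: `CC/[CH:4]=[N+:2](/C)[CH2-:3].C[C:7](CO)=[CH2:6]>>CC[C@@H:4]1[N:2](C)[CH2:3][C@:7](C)(CO)[CH2:6]1`. As drawn, from left to right, this step is a 1,3-dipolar cycloaddition of an azomethine ylide to an alkene. Partner A is `[CH2-:3]/[N+:2](C)=[CH:4]\CC`, which bears N2, C3 and C4, and partner B is `[CH2:6]=[C:7](C)CO`, which bears C6 and C7.

Read off the structures, partner A has N2 in the middle of a three-atom chain, with a methyl group on N2. C3 is a bare methylene end and C4 carries an ethyl group. Partner B has a terminal methylene at C6, and C7 carries a methyl group and a hydroxymethyl group. Two bonds form, C4-C6 and C3-C7, and C6-C7 and C4-N2 each drop to a single bond. The product is a five-membered ring of N2, C3, C7, C6 and C4, in which C7 is a quaternary carbon.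

The forecaster reasoned that nothing on partner B would draw electron density and that the groups on C7 would push the barrier up. The forecaster thought those groups would hold back the bond reaching C7. It expected C3-C7 to be the longer new bond and C4-C6 the shorter one. The forecaster argued that both distances would still be long at the saddle, with an unactivated alkene and a strongly exothermic ring closure. The transition state should therefore sit early on the path.

Now to what the calculation gives. The level is ωB97M-V/def2-TZVP//B3LYP-D3(BJ)/def2-SVP in the gas phase, the energies are given in electronic energy and a barrier is counted from the complex of the two partners, unless something else is named. Getting over the saddle costs a barrier of 6.8 kcal/mol at ωB97M-V/def2-TZVP//B3LYP-D3(BJ)/def2-SVP in the gas phase, in electronic energy, above the complex of the two partners. The blind forecast of 17.0 kcal/mol for the barrier in electronic energy above the complex of the two partners at ωB97M-V/def2-TZVP//B3LYP-D3(BJ)/def2-SVP in the gas phase proved 10.2 kcal/mol too high. The path has a single stage. On the other side of the saddle comes a -63.4 kcal/mol reaction energy at ωB97M-V/def2-TZVP//B3LYP-D3(BJ)/def2-SVP in the gas phase, in electronic energy, between the minima at the two ends of the path.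

Next come the two new bonds, starting at the methylene end of partner B. The optimised structure has C4-C6 at 2.51 Å at the transition state, and the finished ring has C4-C6 at 1.55 Å at the product end of the path. The blind forecast of 2.22 Å for C4-C6 at the transition state proved 0.29 Å too short. Turning to the bond into C7, the saddle has C3-C7 at 2.45 Å, and the finished ring has C3-C7 at 1.56 Å at the product end of the path. The blind forecast of 2.42 Å for C3-C7 at the transition state proved 0.03 Å too short, which counts as a hit. But the guess that C3-C7 would be the longer new bond did not hold: at the saddle it is slightly shorter than C4-C6.

Bending the two partners into their saddle shapes has a price: the electronic distortion energy of partner A at B3LYP-D3(BJ)/def2-SVP in the gas phase, 8.1 kcal/mol, and that of partner B, 8.0 kcal/mol, are about the same. The pair in those shapes then has an electronic interaction energy of -18.1 kcal/mol between the two distorted partners at the transition state at B3LYP-D3(BJ)/def2-SVP in the gas phase. On the frontier orbitals, the gap from the HOMO of partner A to the LUMO of partner B at B3LYP-D3(BJ)/def2-SVP, 4.4 eV, is smaller than the gap from the HOMO of partner B to the LUMO of partner A at B3LYP-D3(BJ)/def2-SVP, 6.9 eV.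

For the electrons at the saddle, the bond orders are of Wiberg's kind, in the IAO basis and the charges are IAO charges, at B3LYP-D3(BJ)/def2-SVP. Partner A has given up 0.14 e of charge at the transition state, and partner B has taken up 0.14 e of charge at the transition state. The two new bonds compare directly: the bond order of C4-C6 at the transition state, 0.24, and that of C3-C7, 0.25, are about the same. On average the two forming bonds stand at 24% of their change in bond order at the transition state, and the calculation puts a synchronicity of 0.98 at the transition state. The bonds already present in the partners show a C6-C7 bond order of 1.63 at the transition state, a C4-N2 bond order of 1.33 and a C3-N2 bond order of 1.31. The blind forecast that the transition state would be early holds: the transition state is early.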